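Problem. The hemiacetal `C=CC(O)OCC(=C)C` is split into two molecules, `C=CC=O` and `CC1(C)CO1`, in the step `C=C[CH:6]([OH:5])[O:7]C[C:2](C)=[CH2:9]>>C=C[CH:6]=[O:5].C[C:2]1([CH3:9])C[O:7]1`. How high is the barrier above the reactant, and what is the reaction energy? Both are wanted in the following convention. The RGD1 data set gives the saddle point and the energies: electronic energies at B3LYP-D3/TZVP in the gas phase, each side as the set optimised it, each molecule on its own. Ours, on the set's geometries, are the bond orders (Wiberg, IAO basis) and the IAO charges, at B3LYP-D3(BJ)/def2-SVP. The set assigned the saddle point to this reaction with a trained classifier, and it reports no path followed from it at a DFT level.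

Solution. The drawn structures fix the bookkeeping. In the reactant H5 sits on the hydroxyl oxygen O5, and C6 carries both O5 and the ether oxygen O7. In the products the former H5 is bonded to C9, and O7 is bonded to C2 within a three-membered ring. Two bonds form, C9-H5 and C2-O7. Two bonds break, H5-O5 and O7-C6. C6-O5 rises to a double bond, and C2-C9 drops to a single bond. At the transition state the reacting atoms form a ring of six atoms.

The forecaster reasoned that closing a small ring should be costly. It reasoned that the methyl group on C2 would stabilise developing positive character there to a limited degree, and that C9 should be a poor base for an oxygen-bound proton. The forecaster thought that the vinyl group on C6 and the oxygen substituents would ease the cleavage at C6. For the hydrogen the forecaster expected a transfer somewhat beyond its middle at the saddle point.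

The question of height comes next: the computed saddle point has a barrier above the reactant that comes to 54.6 kcal/mol. The blind forecast of 50.0 kcal/mol for the barrier came out 4.6 kcal/mol too low. The two products give a reaction energy of 13.8 kcal/mol. The back reaction faces a reverse barrier of 40.8 kcal/mol above the separate products.

Where does the hydrogen sit, and how far are the oxygen bonds? The optimised geometry shows C9-H5 at 1.25 Å and C2-O7 at 2.12 Å and H5-O5 at 1.41 Å and O7-C6 at 1.93 Å at the transition state. On the new bond to carbon, the forecast of 1.40 Å for C9-H5 came out 0.15 Å too long, which counts as a hit. For the bond to oxygen: the forecast of 1.25 Å for H5-O5 came out 0.16 Å too short. In terms of bond order, C9-H5 stands at 57% of its change in bond order, and H5-O5 stands at 66% of its change in bond order. For the ring closure, C2-O7 stands at 29% of its change in bond order, and at the transition state, O7-C6 is further along than C2-O7.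

The answer: a barrier of 54.6 kcal/mol above the reactant at B3LYP-D3/TZVP; a reaction energy of 13.8 kcal/mol at B3LYP-D3/TZVP.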